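Start with the groups on the reacting atoms, straight off the drawing: `COC(=O)[N-:6]/[N+:7](C)=[N:1]/C.CO[C:9]#[C:8]C>>COC(=O)[N:6]1[N:7](C)[N:1](C)[C:9](OC)=[C:8]1C`. In the three-nitrogen chain `C/[N:1]=[N+:7](\C)[N-:6]C(=O)OC`, N6 carries a methoxycarbonyl group through its carbonyl carbon and a formal negative charge, the central N7 carries a methyl group and a formal positive charge, and the far end N1 carries a methyl group and is double-bonded to N7. In the alkyne `C[C:8]#[C:9]OC`, C9 carries a methoxy group through its oxygen and C8 carries a methyl group. The step drawn here, read from left to right, is a 1,3-dipolar cycloaddition of an azimine to an alkyne. The right side is one neutral molecule, `COC(=O)[N:6]1[C:8](C)=[C:9](OC)[N:1](C)[N:7]1C`, a five-membered ring with three nitrogens in a row and two carbons. Two bonds are new: N1-C9 forms, joining the methyl-bearing end nitrogen to the methoxy-bearing carbon, and N6-C8 closes the ring, joining the nitrogen with the methoxycarbonyl group to the methyl-bearing carbon. N1-N7 drops to a single bond. C9-C8, a triple bond in the alkyne, is drawn as a double bond in the ring. The formal charges on N6 and N7 are gone from the product drawing. The product holds every atom of both reactants, and no bond is drawn as broken outright. Reaction energies are differences between the separate, relaxed molecules of the two sides; both levels are run on one set of geometries, from B3LYP-D3(BJ)/def2-SVP; the energies are electronic, in the gas phase. For this step the calculation gives a reaction energy of -62.0 kcal/mol at B3LYP/def2-SVP and of -71.0 kcal/mol at B3LYP-D3(BJ)/def2-SVP: the reaction energy shifts by -9.0 kcal/mol. Over 413 counted steps of this class, shifts run from -9.8 kcal/mol to -6.8 kcal/mol in eight cases of ten, with a median of -8.1 kcal/mol; among those counted, this step lies inside that span. With a further step of this class in hand, the reaction energy at B3LYP-D3(BJ)/def2-SVP is estimated as the one at B3LYP/def2-SVP less 8.1 kcal/mol, allowing 1.7 kcal/mol (how far the span above reaches from its median); such a margin covers the move from one level to the other and says nothing of the error left at the second. For this step the rule yields -62.0 kcal/mol less 8.1 kcal/mol, that is -70.1 kcal/mol, against -71.0 kcal/mol at B3LYP-D3(BJ)/def2-SVP, 0.9 kcal/mol away, inside the margin.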